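I start from the bonds in `COC(=O)c1ccc([C:9]([S:6][CH2:7][CH:1]=[CH2:5])=[CH2:8])cc1>>COC(=O)c1ccc([C:9](=[S:6])[CH2:8][CH2:5][CH:1]=[CH2:7])cc1`: C8-C5 has to form and S6-C7 has to break. I read the atoms off the drawing once. In the reactant, S6 is bonded to C9 and to C7. C9 carries the ring with the ester group and is double-bonded to the methylene end C8. C7 is joined to C1, and C1 is double-bonded to C5. Those six atoms make a chain, and C8 and C5 are its two ends. The double bonds shift as well. C9-S6 gains double-bond character. C7-C1 rises to a double bond. C8-C9 drops to a single bond. C1-C5 drops to a single bond.

Where is the fork? It lies in no bond at all. Both paths make and break exactly these bonds, and both run from the same reactant to the same product. At the saddle point the reacting atoms form a ring of six atoms, and the paths go by the name of that ring's shape. On the chair path the six atoms lie roughly as in the chair form of cyclohexane. On the boat path they lie roughly as in its boat form.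

I need one convention for the bonds. By bond order is meant the Wiberg bond order in the IAO basis, at B3LYP-D3(BJ)/def2-SVP. Two things are open for me. How far has each bond come at each saddle point? And how high is each saddle point?

I go to the chair path. There, C8-C5 has made 47% of its change in bond order at the chair transition state, and S6-C7 has made 48% of its change in bond order. Do the two bonds keep pace at this saddle point? S6-C7 and C8-C5 are about equally far along at the chair transition state.

Now the boat path. Here, C8-C5 has made 39% of its change in bond order at the boat transition state. On the breaking side, S6-C7 has made 56% of its change in bond order.

I turn to the heights of the two saddle points. Unless something else is named, an energy here is an electronic energy at ωB97M-V/def2-TZVP on geometries from B3LYP-D3(BJ)/def2-SVP in the gas phase, and a barrier is counted from the reactant at its lowest located minimum. From the boat path to the chair path the barrier in electronic energy above the reactant at its lowest located minimum at ωB97M-V/def2-TZVP//B3LYP-D3(BJ)/def2-SVP in the gas phase goes down by 6.8 kcal/mol, from 32.4 kcal/mol to 25.6 kcal/mol. On the fork itself, the chair path is favoured over the boat path, of the paths computed.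

How do the two saddle points compare, bond by bond? For the forming bond, the share of its change in bond order that C8-C5 has made at the chair transition state, 47%, is larger than that at the boat transition state, 39%. For the breaking bond, the share of its change in bond order that S6-C7 has made at the boat transition state, 56%, is larger than that at the chair transition state, 48%. And the mean over the two? The mean share of their change in bond order that the two forming and breaking bonds have made at the boat transition state, 48%, and that at the chair transition state, 47%, are about the same. How evenly do the two bonds move at each saddle point? The synchronicity at the chair transition state, 0.99, is larger than that at the boat transition state, 0.82. Where on the path do the saddle points stand? The transition state is central in both paths.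

What about the energy of the whole step? Both paths end at `C=CCCC(=S)c1ccc(C(=O)OC)cc1`. The reaction energy in electronic energy between the separate, relaxed molecules of the two sides at ωB97M-V/def2-TZVP//B3LYP-D3(BJ)/def2-SVP in the gas phase on the boat path, -2.1 kcal/mol, and that on the chair path, -2.1 kcal/mol, are about the same. One comparison remains. The barrier in electronic energy above the reactant at its lowest located minimum at B3LYP-D3(BJ)/def2-SVP in the gas phase on the chair path, 18.9 kcal/mol, is lower than that on the boat path, 24.4 kcal/mol.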